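`[cH:9]1ccc[c:6]([c:1]1-[c:3]1[c:4](-[c:5]2[cH:8]cc(OC)cc2)c(=O)c2c(cc(O)cc2)[o:10]1)[Br:2]`

I start with the rings. A benzene ring is fused to an oxygen-containing ring that holds a ketone, and that ring carries an aryl ring at C3 and another at C4. I draw it: `[cH:9]1ccc[c:6]([c:1]1-[c:3]1[c:4](-[c:5]2[cH:8]cc(OC)cc2)c(=O)c2c(cc(O)cc2)[o:10]1)[Br:2]`. My eye goes to the C3-C1 bond, which joins the ring oxygen's neighbour to the bromophenyl ring. What happens here is a rotation about the bond that joins two aromatic rings, through the flat form. The hydroxyl group sits on the fused benzene ring, and the methoxy group sits on the aryl ring at C5, across from C5 itself. OrbMol v2 (a neural network potential) gave the energies and coordinates. I read the labels around the axis with care. Of the four atoms beside the axis, C6 bears a bromine, C9 bears a hydrogen, C4 bears an aryl ring and O10 is bare.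

Now I ask what the drawing leaves open. Which atoms go past which? What does the aryl ring at C4 do meanwhile? How far do the rings turn? Does the angle at C3 give way? How near do H9 and the bromine come to their partners? What does the passage cost?

Going through the plane brings C4 past C9 and O10 past C6. A turn about C5-C4 comes with the motion. I follow the shape along the path. At the saddle point the twist of one ring against the other comes to 0°; it is about 70° in the first minimum and about 65° in the second minimum. At the transition state the torsion angle C4-C3-C1-C6 comes to 180°. In the first minimum the angle O10-C3-C1 is 111°, at the saddle point 110°, in the second minimum 111°. Now I look at the contacts. At the transition state, where C4 meets C9, C5···H9 is down to 2.16 Å. Where O10 passes C6, O10···Br2 closes to 2.81 Å in the transition state.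

I turn to the energies. Gas-phase electronic energy is meant, measured from the starting form, if nothing else is said. The path crosses a saddle point 12.3 kcal/mol above the start in electronic energy. With thermal terms added, I get a free energy barrier of 12.9 kcal/mol at 298 K (low modes treated after Grimme). The path started from one starting conformer. Then I compare the ends of the path. The end lies at 0.0 kcal/mol in electronic energy against the start, which counts as level. In free energy at 298 K, the end minus the start is 0.1 kcal/mol. I note where these numbers come from. The potential imitates ωB97M-V with def2-TZVPD. I mark a last boundary. Only this passage was computed, not the one that brings C4 past C6.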